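Begin at the reactant end of the path, before any bond has started to change, and read what is drawn: `C[S:2]C(F)(F)F.O=[N+]([O-])c1cccc([C:4](=[O:8])[O:5][OH:6])c1>>C[S@@:2](C(F)(F)F)=[O:6].O=[N+]([O-])c1cccc([C:4]([OH:8])=[O:5])c1`. The step drawn here, read from left to right, is an oxidation of a sulfide or thiophene at sulfur by a peracid.

Who are the two partners? On the left stands `C[S:2]C(F)(F)F`, the sulfide. Its sulfur, S2, carries two carbon groups, a methyl group and a trifluoromethyl group, and it holds no oxygen yet. Beside it stands `O=[N+]([O-])c1cccc([C:4](=[O:8])[O:5][OH:6])c1`, the peracid. Now look along its chain. C4 sits on the benzene ring, and it carries O8 by a double bond and O5 by a single bond. O5 is joined to O6 by a single bond, and O6 holds H6. So the chain runs C4, O5, O6, H6, with O8 as a side branch on C4. What else does this molecule bear? It bears a nitro group on the ring, with one ring carbon lying between the carbon that holds the nitro group and the carbon that holds C4.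

Now go to the right-hand side. There you find `C[S@@:2](C(F)(F)F)=[O:6]`, the sulfoxide: S2 keeps both of its carbon groups and holds O6 by a double bond, and the drawing gives sulfur a defined configuration. Next to it stands `O=[N+]([O-])c1cccc([C:4]([OH:8])=[O:5])c1`, the carboxylic acid, with the nitro group on the ring as before. Here C4 holds O5 by a double bond and O8 by a single bond, and the former H6 sits on O8.

Which bonds must change to get you from one side to the other? Two bonds form: S2-O6 and H6-O8. Two bonds break: O6-H6 and O6-O5. What happens at C4? O5-C4 rises to a double bond, and C4-O8 drops to a single bond. So the two oxygens on C4 swap their roles: the carbonyl oxygen of the peracid is the hydroxyl oxygen of the acid. S2 is the atom that gains an oxygen, and O6, which starts out between O5 and H6, ends with S2 as its only neighbour. All of this happens in the same step, between the two ends of one path. The methyl and trifluoromethyl groups on S2, the ring and the nitro group stay as drawn on both sides.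

At B3LYP-D3(BJ)/def2-SVP in the gas phase: electronic energies, counted from the complex of the two partners; a bond's progress is the share made of its change in Wiberg bond order between the path's two ends. The step has a barrier of 17.8 kcal/mol and a reaction energy of -37.2 kcal/mol. The saddle point in numbers: S2-O6 2.06 Å (bond order 0.50), H6-O8 1.61 Å (bond order 0.16), O6-H6 1.02 Å (bond order 0.70) and O6-O5 1.87 Å (bond order 0.46). On the mean the four forming and breaking bonds have come 31% of their way at the saddle point; the 74 steps of its class computed alike show a median of 26%, eight of ten between 22% and 32%: this step lies at the upper edge of that span, within a point of its end. Up to a reaction energy of -41.7 kcal/mol, their median, these steps make up the more downhill half, with saddle points at a median of 24%; the other half at 28%: in this class the bonds have come less far at the saddle points of the more downhill steps; this step is of the less downhill half. Its class beside two others computed alike, in the order of their median reaction energies; each gives that median and the median of how far the bonds have come at the saddle points: this step's class, 74 steps: -41.7 kcal/mol, 26%; a 1,3-shift of a silyl group from carbon to oxygen, 56 steps: -7.7 kcal/mol, 54%; a [1,5]-sigmatropic shift of an acyl group around a cyclopentadiene ring, 97 steps: -1.7 kcal/mol, 50%. On a next step of this step's class allow for 6 points to either side of the class's median: eight of ten or more of its steps lie within that; less far the more downhill that next step is. The def2-SVP basis is too small for the bonds of oxidised sulfur. On the same geometries the more reliable ωB97M-V/def2-TZVP gives this step a reaction energy of -47.1 kcal/mol. At ωB97M-V/def2-TZVP the median reaction energy for this step's class would be about -52 kcal/mol in place of -41.7 kcal/mol.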